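`C/[N:2]=[CH:9]/[C:7](Cl)=[CH:8]\[O:6][SiH:1](C)C`

N2-Si1 has to be made and O6-Si1 has to be broken in `C/[N:2]=[CH:9]/[C:7](Cl)=[CH:8]\[O:6][SiH:1](C)C>>C[N:2](/[CH:9]=[C:7](/Cl)[CH:8]=[O:6])[SiH:1](C)C`.

The step drawn here, read from left to right, is a 1,5-shift of a silyl group from oxygen to nitrogen.

What is the molecule on the left? It is an open chain with a silyl enol ether at one end and an imine at the other. O6 carries Si1 and is singly bonded to C8. C8 bears one hydrogen and is double-bonded to C7, which bears a chlorine atom. C7 is singly bonded to C9, and C9 bears one hydrogen and a double bond to N2. N2 carries one methyl group.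

What sits on the silicon? Si1 bears one hydrogen and two methyl groups beside its bond to O6.

Which bonds of the chain change, as drawn? N2-C9 drops to a single bond, C9-C7 rises to a double bond, C7-C8 drops to a single bond, and C8-O6 rises to a double bond.

What is the molecule on the right? It is an enamine bearing an aldehyde group. N2 is bonded to its methyl group, to Si1 and to C9, and O6 is the aldehyde oxygen on C8, with no other partner.

Each reaction energy is taken between the reactant and the product, each at its lowest located minimum; both levels are run on one set of geometries, from B3LYP-D3(BJ)/def2-SVP; all energies are electronic energies in the gas phase.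

This step's reaction energy reads -1.0 kcal/mol at B3LYP-D3(BJ)/def2-SVP and 0.3 kcal/mol at B3LYP-D3(BJ)/def2-TZVP; that is a shift of +1.3 kcal/mol; the two levels give the reaction energy opposite signs.

Over 38 counted steps of this class, shifts run from +1.1 kcal/mol to +2.2 kcal/mol in eight cases of ten, with a median of +1.5 kcal/mol; this step is among those counted and lies inside that span.

Given a further step of the class, the estimate of the reaction energy at B3LYP-D3(BJ)/def2-TZVP is the value at B3LYP-D3(BJ)/def2-SVP plus 1.5 kcal/mol, usually to within 0.7 kcal/mol, that span's farthest reach from its median; such a margin covers the move from one level to the other and says nothing of the error left at the second.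

This step by the rule: -1.0 kcal/mol plus 1.5 kcal/mol comes to 0.5 kcal/mol; at B3LYP-D3(BJ)/def2-TZVP the calculation gives 0.3 kcal/mol; the difference, 0.2 kcal/mol, is inside the margin; the rule aside, 1.3 kcal/mol separates the value at B3LYP-D3(BJ)/def2-SVP from the value at B3LYP-D3(BJ)/def2-TZVP.

How often such an estimate holds was counted on some computed cases of the class; for further cases it may hold less often.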